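Which bonds change in the step `C/[N+:8]([O-:6])=[CH:9]/c1cccc(Cl)c1.C1[CH:1]=[CH:3]1>>C[N:8]1[O:6][C@@H:3]2C[C@@H:1]2[C@@H:9]1c1cccc(Cl)c1`, and what are the molecules on its two sides?

As drawn, from left to right, this step is a 1,3-dipolar cycloaddition of a nitrone to an alkene.

The bonds to make are C9-C1 and O6-C3, and each joins one molecule to the other. C9-N8 drops to a single bond, and C1-C3 drops to a single bond. In the nitrone, N8 carries a methyl group and a formal positive charge, O6 carries a formal negative charge, and C9, double-bonded to N8, carries one hydrogen and a phenyl ring with chlorine at a meta position. The alkene is cyclopropene, a three-membered ring in which a methylene group is bonded to both C1 and C3, and each of C1 and C3 carries one hydrogen. The product is one molecule with no formal charges. Its five-membered ring runs through N8, O6, C3, C1 and C9, and it shares C1-C3 with a three-membered ring completed by the methylene group. C1, C3 and C9 are drawn as stereocentres, each with one hydrogen.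

The energies are electronic, in the gas phase; only the level of the energy changes: the geometries are those of B3LYP-D3(BJ)/def2-SVP; by reaction energy is meant the difference between the separate, relaxed molecules of the two sides.

From B3LYP-D3(BJ)/def2-SVP to B3LYP-D3(BJ)/def2-TZVP this step's reaction energy goes from -50.2 kcal/mol to -44.0 kcal/mol; that is a shift of +6.2 kcal/mol.

In this class, with 482 steps counted, the median shift is +7.3 kcal/mol and eight of ten fall between +6.2 kcal/mol and +8.4 kcal/mol; this step is among those counted and lies at the lower end of that span.

Given a further step of the class, the class's rule gives its reaction energy at B3LYP-D3(BJ)/def2-TZVP as the one at B3LYP-D3(BJ)/def2-SVP plus 7.3 kcal/mol, usually to within 1.1 kcal/mol, that span's farthest reach from its median; that margin is on the change of level alone.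

Worked on this step, -50.2 kcal/mol plus 7.3 kcal/mol makes -42.9 kcal/mol; the calculation at B3LYP-D3(BJ)/def2-TZVP has -44.0 kcal/mol; the difference, 1.1 kcal/mol, is inside the margin.

How often such an estimate holds was counted on some computed cases of the class; for further cases it may hold less often.

B3LYP-D3(BJ)/def2-TZVP puts this step's reaction energy too high: on the same geometries ωB97M-V/def2-TZVP gives -55.8 kcal/mol.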